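`CC(C)[S@:7](=[O:5])[S:9][CH2:4]Cc1ccccc1`

The sulfinyl sulfur S7 carries the oxygen O5 and an isopropyl group, and it is bonded to the divalent sulfur S9. S9 is bonded in turn to C4, a carbon with the hydrogen H4 and a benzyl group. The step as drawn is `CC(C)[S@:7](=[O:5])[S:9][CH2:4]Cc1ccccc1>>CC(C)[S:7][OH:5].c1ccc(C[CH:4]=[S:9])cc1`. The step drawn here, read from left to right, is a syn elimination of a thiosulfinate over five centres, giving a thiocarbonyl compound and a sulfenic acid. The H4-O5 bond forms, and the H4-C4 and S9-S7 bonds break; C4-S9 rises to a double bond and S7-O5 drops to a single bond. At the transition state the reacting atoms form a ring of five atoms.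

The forecaster reasoned that a long, weak sulfur-sulfur bond would break readily. It expected the five-membered ring to be easy to reach, with large atoms and forgiving angles. The forecaster judged that the benzyl group would slightly stabilise C4 as H4 left. It expected the barrier to lie below that of the analogous elimination with a carbon-sulfur bond in place of the sulfur-sulfur bond. The forecaster reasoned that the step would trade a weak sulfur-sulfur bond and a carbon-hydrogen bond for an oxygen-hydrogen bond and a weak carbon-sulfur pi bond. It thought both products fragile, and it expected the step to be uphill in electronic energy.

Unless something else is named, barriers are counted from the reactant at its lowest located minimum and given in electronic energy, in the gas phase, at ωB97M-V/def2-TZVP//B3LYP-D3(BJ)/def2-SVP. The calculation finds a 30.7 kcal/mol barrier above the reactant at its lowest located minimum, in electronic energy at ωB97M-V/def2-TZVP//B3LYP-D3(BJ)/def2-SVP in the gas phase. The blind forecast of 26.0 kcal/mol for the barrier in electronic energy above the reactant at its lowest located minimum at ωB97M-V/def2-TZVP//B3LYP-D3(BJ)/def2-SVP in the gas phase was 4.7 kcal/mol too low.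

Other kinds of energy can be quoted for the same saddle point. Zero-point energy is the vibrational energy that a molecule keeps even in its lowest vibrational state. Including it gives a 26.8 kcal/mol barrier above the reactant at its lowest located minimum, in electronic energy with zero-point energy at ωB97M-V/def2-TZVP//B3LYP-D3(BJ)/def2-SVP in the gas phase. Enthalpy comes next, with a 26.7 kcal/mol barrier above the reactant at its lowest located minimum, in enthalpy at ωB97M-V/def2-TZVP//B3LYP-D3(BJ)/def2-SVP in the gas phase. Harmonic free energy then gives a 25.8 kcal/mol barrier above the reactant at its lowest located minimum, in free energy (harmonic, 1 atm) at ωB97M-V/def2-TZVP//B3LYP-D3(BJ)/def2-SVP in the gas phase. Low modes treated after Grimme give a 26.5 kcal/mol barrier above the reactant at its lowest located minimum, in free energy (low modes after Grimme, 1 atm) at ωB97M-V/def2-TZVP//B3LYP-D3(BJ)/def2-SVP in the gas phase. Passing to the other standard state gives a 25.8 kcal/mol barrier above the reactant at its lowest located minimum, in free energy (harmonic, 1 M) at ωB97M-V/def2-TZVP//B3LYP-D3(BJ)/def2-SVP in the gas phase for the harmonic treatment and a 26.5 kcal/mol barrier above the reactant at its lowest located minimum, in free energy (low modes after Grimme, 1 M) at ωB97M-V/def2-TZVP//B3LYP-D3(BJ)/def2-SVP in the gas phase for the low modes after Grimme.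

A second starting point is the minimum from which the path itself sets out, and there the calculation locates a 29.2 kcal/mol barrier above the minimum at the reactant end of the path, in electronic energy at ωB97M-V/def2-TZVP//B3LYP-D3(BJ)/def2-SVP in the gas phase.

Where does the step lead? The step shows a reaction energy of 10.4 kcal/mol between the minima at the two ends of the path, in electronic energy at B3LYP-D3(BJ)/def2-SVP in the gas phase. The calculation also gives a reaction energy of 19.5 kcal/mol between the minima at the two ends of the path, in electronic energy at ωB97M-V/def2-TZVP//B3LYP-D3(BJ)/def2-SVP in the gas phase. Last comes a reaction energy of 24.8 kcal/mol between the separate, relaxed molecules of the two sides, in electronic energy at ωB97M-V/def2-TZVP//B3LYP-D3(BJ)/def2-SVP in the gas phase. The blind forecast of 10.0 kcal/mol for the reaction energy in electronic energy between the separate, relaxed molecules of the two sides at ωB97M-V/def2-TZVP//B3LYP-D3(BJ)/def2-SVP in the gas phase was 14.8 kcal/mol too low.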